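`COC/[C:5](=[CH:6]/[CH-:8][N+:2](C)=[CH2:1])[CH3:4]`

H4-C1 has to be made and H4-C4 has to be broken in `COC/[C:5](=[CH:6]/[CH-:8][N+:2](C)=[CH2:1])[CH3:4]>>COC[C:5](/[CH:6]=[CH:8]\[N:2](C)[CH3:1])=[CH2:4]`. As drawn, from left to right, this step is a [1,6] shift of hydrogen from a methyl group, cis to the dipole on the far carbon of the vinyl group, to the methylene end of a vinyl azomethine ylide, giving an N-methyl-1-aminodiene. The reactant is an overall neutral molecule drawn with two formal charges: N2 is positive, and C8, which bears one hydrogen, is negative. N2 is double-bonded to C1, the methylene end, and bears a methyl group of its own. C8 is joined to C6, and C6 is double-bonded to C5. C5 bears two carbon groups: a methoxymethyl group and the methyl group of C4, which holds H4. In the product the former H4 sits on C1, and both formal charges are gone. N2-C1 drops to a single bond, which makes C1 a methyl group and N2 a neutral amine nitrogen with two methyl groups. C6-C8 rises to a double bond, and C5-C6 drops to a single bond. C4-C5 rises to a double bond, with C4 now a terminal methylene. In this class one molecule passes through the saddle point; level, geometries and harmonic frequencies: B3LYP-D3(BJ)/def2-SVP, gas phase; both barriers count from the reactant at its lowest located minimum. To the electronic barrier is added the change in zero-point energy, the energy that a molecule's vibrations keep even at absolute zero. This step has an electronic barrier of 8.3 kcal/mol; with zero-point energy it stands at 6.8 kcal/mol: a correction of -1.5 kcal/mol. 127 of this class's steps give a median correction of -1.6 kcal/mol; their middle four fifths span -2.1 kcal/mol to -1.2 kcal/mol; the step told here lies inside that range. Expect a further step's barrier with zero-point energy to be its electronic barrier less 1.6 kcal/mol, with a margin of 0.5 kcal/mol, as in at least four of five counted steps of the class. Here: 6.7 kcal/mol with the median correction, 6.8 kcal/mol by the calculation: 0.1 kcal/mol apart, inside the margin.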